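What could a forecaster see before any calculation, and what could it not? It saw the drawn step: `CCOC(=O)[C:9]1=[CH:6][CH2:5][S:4](=O)(=O)[CH2:2][CH:3]=[CH:7]1>>CCOC(=O)/[C:9]([CH:6]=[CH2:5])=[CH:7]/[CH:3]=[CH2:2].O=[S:4]=O`. It saw which bonds change, and it saw no number. The step drawn here, read from left to right, is a cheletropic loss of sulfur dioxide from a 2,7-dihydrothiepine 1,1-dioxide to a hexa-1,3,5-triene whose middle double bond is cis along the chain.

Reading the drawing asks nothing of a computer. The ring holds seven atoms: S4, C5, C6, C9, C7, C3 and C2. S4 carries two oxygens, and the ester group sits on C9. C5-S4 and C2-S4 break, which frees the sulfur with both its oxygens. C5-C6, C9-C7 and C3-C2 each rise to a double bond, while C6-C9 and C7-C3 drop to a single bond. The drawing leaves three things open: how far each bond has travelled at the top of the climb, where that top lies between the two ends, and how high it stands.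

The forecaster reasoned that the stretching of C5-S4 would send electron density into C6-C9 and on into the ester carbonyl. It concluded that the C5 side should be better prepared to lose sulfur. It expected C5-S4 to stand longer than C2-S4 at the transition state, and it expected both to be clearly stretched. The forecaster expected a strong release of free energy to pull the transition state toward the reactant side. It reasoned that the antarafacial twist of the triene should keep it from being early. It concluded that the transition state would be central. The forecaster reasoned that the larger ring and the conjugated triene product should lower the barrier relative to a five-membered ring. It thought that the ester should lower the barrier a little further.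

Now to the calculation, one question at a time. How long are the two bonds before anything happens? The calculation starts from C5-S4 at 1.85 Å at the reactant end of the path and C2-S4 at 1.85 Å. How far has C5-S4 stretched at the top? The computed geometry places C5-S4 at 2.47 Å at the transition state. The forecast of 2.45 Å for C5-S4 is 0.02 Å shorter than the calculated value and counts as a hit. What of the other carbon-sulfur bond? The optimised structure has C2-S4 at 2.31 Å. The forecast of 2.30 Å for C2-S4 is 0.01 Å shorter than the calculated value and counts as a hit.

How much bonding remains there between carbon and sulfur? Charges are IAO charges and bond orders are Wiberg bond orders in the IAO basis, at B3LYP-D3(BJ)/def2-SVP. The transition state has C5-S4 with a bond order of 0.22 at the transition state and C2-S4 with a bond order of 0.30. Those two bonds show a synchronicity of 0.94 at the transition state. Does the path break up into separate events? Along the path the bonds change in one stage. What of the carbon chain at that point? The bonds bound for double bonds appear as C5-C6 with a bond order of 1.57 at the transition state, C9-C7 with a bond order of 1.45 and C3-C2 with a bond order of 1.48. The bonds bound for single bonds appear as C6-C9 with a bond order of 1.27 and C7-C3 with a bond order of 1.36.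

Where, then, does the transition state stand between the two ends? C5-S4 stands at 70% of its change in bond order, and C2-S4 stands at 62% of its change in bond order. The two breaking bonds have made 66% of their change in bond order on average. The blind forecast that the transition state would be central does not hold: the transition state is late.

One question remains: how high is the top? Barriers are counted from the reactant at its lowest located minimum; unless something else is named they are given in free energy (harmonic, 1 M), in the gas phase, at ωB97M-V/def2-TZVP//B3LYP-D3(BJ)/def2-SVP. The calculation gives a 32.9 kcal/mol barrier in free energy (harmonic, 1 M) above the reactant at its lowest located minimum at ωB97M-V/def2-TZVP//B3LYP-D3(BJ)/def2-SVP in the gas phase. The blind forecast of 27.0 kcal/mol for the barrier in free energy (harmonic, 1 M) above the reactant at its lowest located minimum at ωB97M-V/def2-TZVP//B3LYP-D3(BJ)/def2-SVP in the gas phase lies 5.9 kcal/mol under the calculated value.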